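First reaction, as drawn: `C=[C:8]=[N:1][CH:3]=[C:13](C)C>>C=[C:8]1[N:1]=[CH:3][C:13]1(C)C`. Second reaction, as drawn: `CC(C)(N)[CH:11]([OH:6])[CH:5]=[O:4]>>CC(C)(N)[C:11](=[O:6])[CH2:5][OH:4]`. Of the closure of an open chain to a four-membered ring with one nitrogen in it, and the double hydrogen shift that turns a hydroxy aldehyde into a hydroxy ketone, which one has the higher barrier, and does the answer stay put going from electronic energy to free energy?

Walk the chain of the first reaction atom by atom. It opens with a methylene group, a carbon with two hydrogens, double-bonded to C8. C8 carries nothing else but a double bond to N1, which gives a run of two cumulated double bonds. N1 carries no hydrogen. A single bond runs from N1 to C3, a carbon with one hydrogen, and C3 is double-bonded to C13. C13 bears two methyl groups and no hydrogen. Read that way, the nitrogen sits in the middle of a line of five atoms, with the cumulated pair on one side and a plain alkene on the other. There is no ring anywhere in the reactant.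

On the product side there is one. C13-C8 forms: the two atoms at the ends of the stretch C8, N1, C3, C13 become bonded to each other. Nothing on the drawing breaks. The ring of the product holds four atoms, three carbons and one nitrogen. Around it the double bonds have moved: C13-C3 drops to a single bond, C3-N1 rises to a double bond, and C8-N1 drops to a single bond. Note to self, do not lose the methylene group: its double bond to C8 is there on both sides of the arrow, and in the product it stands outside the ring. C13 ends up with four bonds to carbon, its two methyl groups included. C3 keeps its one hydrogen and now sits in a carbon-nitrogen double bond. Every hydrogen stays on the carbon that carried it at the start. At the transition state the reacting atoms form a ring of four atoms. New at the end: the ring, a carbon joined to four carbons, and a carbon-nitrogen double bond between N1 and C3. Gone: the cumulated run and the alkene at C13.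

The second reaction starts from a short open chain with three groups to keep apart. At one end stands the aldehyde group: C5 bears one hydrogen and is double-bonded to O4. Next along comes C11, which holds H11 and a hydroxyl group made of O6 and H6. Beyond C11 sits a carbon with two methyl groups and an amino group, and none of those three changes on the way across the arrow.

Two hydrogens move, both toward the aldehyde end. H11 goes from carbon to carbon: C11-H11 breaks and C5-H11 forms. H6 goes from oxygen to oxygen: O6-H6 breaks and O4-H6 forms. That is two bonds formed and two broken, all of them bonds to hydrogen. In the same step C11-O6 rises to a double bond, and C5-O4 drops to a single bond. The bond between the two carbons stays in place. The product has a ketone group at C11 and a hydroxyl group on C5, which now carries two hydrogens. Aldehyde and alcohol have in effect traded ends: the old aldehyde carbon is an alcohol carbon, the old alcohol carbon a ketone carbon. Neither molecule holds a ring, as drawn. At the transition state the reacting atoms form a ring of six atoms: C11, H11, C5, O4, H6 and O6.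

Across the two drawings, both reactants are open chains holding a nitrogen: in the first it stands inside the chain, in the second on a branch as an amino group. Oxygen appears in the second alone. The first reaction ends in a ring and makes a bond between two carbons; the second ends open and moves hydrogens along a chain it leaves intact. Each shifts double bonds from one pair of atoms to another.

Now the pair: in the second reaction a hydrogen is among the atoms whose bonds form or break, in the first reaction none is; both start from one molecule and end as one; the two are paired because their electronic barriers lie within 5.0 kcal/mol, their heavy atoms within three, they share no molecule and are not of one class.

All barriers here stand at ωB97M-V/def2-TZVP on geometries from B3LYP-D3(BJ)/def2-SVP in the gas phase; each barrier is counted from the minimum at the reactant end of the path. Temperature 298.15 K; zero-point and thermal terms from a frequency calculation at B3LYP-D3(BJ)/def2-SVP.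

The first reaction's barrier in kcal/mol: electronic energy 40.7; with zero-point energy 40.1; enthalpy 39.4; free energy (harmonic, 1 atm) 41.2; free energy (low modes after Grimme, 1 M) 40.8. The barrier of the second reaction, kind by kind, in kcal/mol: 41.5 (electronic energy), 38.0 (with zero-point energy), 37.6 (enthalpy), 38.3 (free energy, harmonic, 1 atm), 38.3 (free energy, low modes after Grimme, 1 M).

Moving the standard state from 1 atm to 1 M leaves both free-energy barriers as they are: in each reaction one species goes in and one saddle point comes out. The low modes' treatment after Grimme moves the first reaction's barrier by -0.4 and the second's by 0.0 kcal/mol in the last step, apart from the standard state.

In electronic energy the two barriers lie within 1.0 kcal/mol of each other; in free energy (low modes after Grimme, 1 M) the first reaction's is the higher by 2.5 kcal/mol. Step by step, the first reaction's barrier less the second's changes by +2.9 with zero-point energy, by -0.3 on the way to enthalpy, by +1.1 on the way to free energy and by -0.4 kcal/mol in the last step: together +3.3 kcal/mol, from -0.8 kcal/mol in electronic energy to +2.5 kcal/mol in free energy (low modes after Grimme, 1 M); a plus raises the first reaction's barrier against the second's. The largest of the four parts is that of zero-point energy; in 74 of every 100 pairs of this kind (a hydrogen at the changing bonds in one reaction alone; both from one molecule to one) drawn as this one is, computed alike, in which one step leads at all, the same step leads. With zero-point energy the second reaction's barrier changes by -3.5 and the first reaction's by -0.6 kcal/mol: the lower step, by 2.9 kcal/mol, is the second reaction's.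

Back on the drawing of the second reaction, C11-H11 sits on the carbon bearing the hydroxyl group, right beside the aldehyde carbon C5. Above 2,500 cm-1 the first reaction has nine modes in the reactant and nine at the saddle point, the second eleven and nine; in both the first count equals the number of bonds to hydrogen atoms; the second reaction has two such modes fewer at its saddle point and two bonds to hydrogen that break, C11-H11 and O6-H6; the first reaction has none fewer and none that breaks.

Each drawing sorts into stretches of bonds to hydrogen and everything else: of the two zero-point steps the modes above 2,500 cm-1 give -0.2 in the first reaction and -9.3 kcal/mol in the second, 9.1 kcal/mol apart, the lower in the second reaction; all other modes together give -0.4 in the first and +5.8 kcal/mol in the second.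

Ring closure and hydrogen shift side by side once more: in this pair, as in 79 of 100 of its kind, the lower zero-point step is that of the reaction with a hydrogen among the atoms whose bonds form or break; here every pair of the kind is counted, whichever step leads, and only the two zero-point steps are compared. The modes above 2,500 cm-1 are the stretches of the bonds to hydrogen; in the second reaction the two bonds to hydrogen that break have no such stretch at the saddle point, and these stretches' zero-point energy comes off the barrier; all other modes together take back 6.2 kcal/mol of the 9.1 kcal/mol that the modes above 2,500 cm-1 put between the two zero-point steps.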